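`CC1(C)C[C@H:1]2[C:5](=O)[O:2][C@@H:3]1[CH:7]=[CH:6]2>>O=[C:5]=[O:2].CC1(C)C[CH:1]=[CH:6][CH:7]=[CH:3]1`

`CCO[C@]1(C)C[C@@H:1]2[C:5](=O)[O:2][C@H:3]1[CH:7]=[CH:6]2>>O=[C:5]=[O:2].CCO[C@]1(C)C[CH:1]=[CH:6][CH:7]=[CH:3]1`

As drawn, from left to right, either reaction is a retro-Diels-Alder loss of carbon dioxide from the bicyclic adduct of a 2-pyrone and an alkene.

Single change between the two: the methyl member has two methyl groups on the unlabelled quaternary ring carbon, and the ethoxy member has one methyl group and one ethoxy group there. Everything else in the drawings is shared, so one account does for both. Each reactant is a bridged lactone with bridgeheads C1 and C3. Three two-atom bridges join them: C5 and O2, the lactone unit, with the carbonyl oxygen on C5; C6 and C7, joined by a double bond; and a saturated bridge made of a methylene on C1 and the quaternary carbon on C3. The changed group therefore sits next to a reacting atom: its carbon is bonded directly to C3 and reaches C1 through the methylene. Two bonds break, C1-C5 and C3-O2, and no bond forms between atoms that started apart. C1-C6 rises to a double bond, as does C7-C3; O2-C5 rises to a double bond too, and C6-C7 drops to a single bond. The products are carbon dioxide, built from C5, O2 and the carbonyl oxygen, and a cyclohexadiene that still holds the quaternary carbon with its two groups.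

A gap is called only where it is larger than 1.0 kcal/mol; both media use one set of geometries, optimised in the gas phase; the two barriers have the same kind of zero: the reactant at its lowest located minimum; the numbers compared are electronic energies at B3LYP-D3(BJ)/def2-SVP.

In the gas phase the barrier is 32.1 kcal/mol for the methyl member and 33.5 kcal/mol for the ethoxy member; between the two lies a gap of 1.4 kcal/mol, the methyl member being the lower.

The methyl member comes to a barrier of 30.0 kcal/mol in a conductor-like polarizable continuum model of acetonitrile, the ethoxy member to one of 31.9 kcal/mol; the gap is 1.9 kcal/mol, and the lower barrier is the methyl member's.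

The methyl member's barrier moves by -2.1 kcal/mol from the gas phase to the conductor-like model of acetonitrile, the ethoxy member's by -1.6 kcal/mol: the gap (the ethoxy member's barrier less the methyl member's) goes from +1.4 kcal/mol to +1.9 kcal/mol and so moves by 0.5 kcal/mol.

Across 115 counted pairs of 117 reactions in this class, the median size of a barrier's move is 2.1 kcal/mol, that of a gap's move 0.3 kcal/mol; 0.5 kcal/mol or less is the move of eight gaps in ten; the order that is called in the gas phase, in 26 pairs, stands in the conductor-like model of acetonitrile in 23, is turned round in none and is too close to call in 3; the class's count takes in this pair too.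

Should a further pair of this class come up, the gap in the conductor-like model of acetonitrile is usually found within 0.5 kcal/mol of the gap in the gas phase; a barrier by itself moves by 2.1 kcal/mol in the median, at least twice as far as a gap (0.3 kcal/mol); none of these numbers says how accurate the continuum model is.

The gap of this pair moves by 0.5 kcal/mol, which lies within the 0.5 kcal/mol that covers eight cases of ten; the order of the two holds, with the methyl member the lower in the gas phase as in the conductor-like model of acetonitrile.

How often such an estimate holds was counted on some computed cases of the class; for further cases it may hold less often.

B3LYP-D3(BJ)/def2-SVP puts the gas-phase barriers too low: on the same geometries ωB97M-V/def2-TZVP gives 39.1 kcal/mol for the methyl member and 40.6 kcal/mol for the ethoxy member.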